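The forecaster in this case could see the structures of reactant and product, the bonds that change, the level and the medium, and it could see no number of the calculation. The step as drawn is `CC(C)[S@@:5]([CH2:1][CH:8]=[CH2:6])=[N:3]C(=O)c1ccoc1>>CC(C)[S:5][N:3](C(=O)c1ccoc1)[CH2:6][CH:8]=[CH2:1]`. The step drawn here, read from left to right, is a [2,3] rearrangement of an allyl sulfilimine to an N-allyl sulfenamide. In the reactant, S5 carries an isopropyl group, the allyl group through C1, and a double bond to N3, and N3 bears an acyl group attached to a furan ring. In the product, N3 is bonded to S5, to the acyl carbon and to C6. The drawn changes can be read directly: C6-N3 forms, C1-S5 breaks, S5-N3 and C6-C8 drop to single bonds and C8-C1 rises to a double bond.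

The forecaster reasoned that a neutral product with ordinary single bonds would lie well below the reactant. The new carbon-nitrogen bond was thought to replace a weaker carbon-sulfur bond. The forecaster inferred that the transition state would therefore be early. The forecaster pictured a C1-S5 bond stretched only modestly and a C6-N3 contact still long. For the barrier, the forecaster argued that the acyl group would pull the nitrogen lone pair into the carbonyl and that N3 would then attack C6 less readily. That effect should raise the barrier. The forecaster judged that the intrinsic ease of the step should offset this in part.

Here the level is ωB97M-V/def2-TZVP//B3LYP-D3(BJ)/def2-SVP in the gas phase, energies are told in electronic energy and a barrier is measured from the reactant at its lowest located minimum, save where something else is named. The overall balance of the step is a -17.6 kcal/mol reaction energy in electronic energy between the reactant and the product, each at its lowest located minimum at ωB97M-V/def2-TZVP//B3LYP-D3(BJ)/def2-SVP in the gas phase. For the climb itself, the calculation arrives at a 23.2 kcal/mol barrier in electronic energy above the reactant at its lowest located minimum at ωB97M-V/def2-TZVP//B3LYP-D3(BJ)/def2-SVP in the gas phase. The blind forecast of 19.0 kcal/mol for the barrier in electronic energy above the reactant at its lowest located minimum at ωB97M-V/def2-TZVP//B3LYP-D3(BJ)/def2-SVP in the gas phase came out 4.2 kcal/mol too low.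

Geometry comes next. The bond to sulfur starts as C1-S5 at 1.88 Å at the reactant end of the path. The optimised saddle structure has C1-S5 at 2.51 Å at the transition state. The forecast of 2.35 Å for C1-S5 came out 0.16 Å too short. On the nitrogen side, the same structure has C6-N3 at 2.26 Å. The forecast of 2.30 Å for C6-N3 came out 0.04 Å too long, which counts as a hit. The new bond ends as C6-N3 at 1.47 Å at the product end of the path.

Lengths alone leave open how far each bond has come, and the electronic description addresses that question. The bond orders are of Wiberg's kind, in the IAO basis and the charges are IAO charges, at B3LYP-D3(BJ)/def2-SVP. On sulfur, the calculation pairs 0.83 e on S5 at the reactant end of the path with 0.51 e on S5 at the transition state. On nitrogen, the corresponding pair is -0.70 e on N3 at the reactant end of the path and -0.56 e on N3 at the transition state. The two bonds named in the drawing stand at a C6-N3 bond order of 0.30 and a C1-S5 bond order of 0.34. Within the allyl fragment, the computed structure has a C8-C1 bond order of 1.47 beside a C6-C8 bond order of 1.49. C6-N3 has made 30% of its change in bond order, while C1-S5 has made 60% of its change in bond order. At the transition state, C6-N3 is less advanced than C1-S5, and along the path C1-S5 changes before C6-N3. The path has a single stage. The two forming and breaking bonds have made 45% of their change in bond order on average at the transition state. Alongside this stands a synchronicity of 0.67 at the transition state. The blind forecast that the transition state would be early does not hold: the transition state is central.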